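`C[C@:8]1(C(F)(F)F)[CH2:9][C:6](=O)[CH2:3]1`

The bonds that have to break are C9-C8 and C3-C6 in `C[C@:8]1(C(F)(F)F)[CH2:9][C:6](=O)[CH2:3]1>>C[C:8](C(F)(F)F)=[CH2:3].O=[C:6]=[CH2:9]`. As drawn, from left to right, this step is a [2+2] cycloreversion of a cyclobutanone to a ketene and an alkene. No bond has to be made between atoms that were apart: C9 and C6 are already neighbours in the ring, and so are C8 and C3. The starting material is a four-membered ring of C8, C9, C6 and C3. C6 is the carbonyl carbon, with its oxygen drawn double-bonded to it. C9 and C3 are methylene carbons, one on each side of C6, and both are bonded to C8. C8 carries a methyl group and a trifluoromethyl group and has no hydrogen. Breaking the two ring bonds cuts the ring into two pieces of two carbons each. In one piece, C9-C6 rises to a double bond, giving the ketene, in which C6 has double bonds to both C9 and the oxygen. In the other piece, C8-C3 rises to a double bond, giving the alkene, with C3 as its methylene end. Each barrier stands above the reactant at its lowest located minimum; one level serves throughout, B3LYP-D3(BJ)/def2-SVP, and the energies are electronic; nothing was optimised in a solvent model: the gas-phase geometries are kept, and the energy in such a model is computed on them as they are. For this step a barrier of 54.5 kcal/mol in a conductor-like polarizable continuum model of acetonitrile stands beside one of 55.5 kcal/mol in the SMD (solvation model based on density) continuum model of acetonitrile; that makes a shift of +1.0 kcal/mol. Looking at all 53 counted steps of this class, the same change of model shifts the barrier by +1.1 kcal/mol in the median, and by +0.8 kcal/mol to +1.4 kcal/mol in eight of ten; this step belongs to those counted and lies within that span. With a further step of the class in view, its barrier in the conductor-like model of acetonitrile plus 1.1 kcal/mol stands for the one in the SMD model of acetonitrile, plus or minus 0.3 kcal/mol, the span's greatest distance from the median; what the margin covers is the shift's spread among the counted steps, not a model's error. With this step's own numbers the rule reads 54.5 kcal/mol plus 1.1 kcal/mol, or 55.6 kcal/mol, beside 55.5 kcal/mol computed in the SMD model of acetonitrile, a distance of 0.1 kcal/mol, inside the margin; the barrier in the conductor-like model of acetonitrile, left as it is, lies 1.0 kcal/mol from the value computed in the SMD model of acetonitrile.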